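The forecaster's opening thought went to the sulfur anion in `O(C)c1cc(ccc1)/[CH:5]=[CH:9]/[C:7](c1ccn2c1cnc(-c1ccccc1)c2)=O.C(CO)[S-:4]>>c1c(c2n(cc(-c3ccccc3)nc2)c1)/[C:7]([O-])=[CH:9]\[C@@H:5]([S:4]CCO)c1cccc(c1)OC`. In kind, the step is a conjugate addition of a thiolate to an unsaturated carbonyl compound. The forecaster was given the drawings, the changing bonds, the method and what was asked, but no number.

The forecaster reasoned that this anion would attack C5 and push charge through C9 and C7 onto the carbonyl oxygen. In the gas phase the thiolate should be a strong, soft nucleophile, and the forecaster reasoned that spreading charge into the enone should ease the attack. Other features should work against it. The forecaster argued that the fused ring on the carbonyl would donate into the ketone and make it a weaker acceptor. The aryl group on C5 should lose its conjugation with the alkene as C5 pyramidalizes, and that loss should raise the barrier further. The forecaster also judged that an internal contact between the hydroxyl group and sulfur should temper the nucleophile. The meta methoxy group should help slightly, and the forecaster thought the extended ring system could disperse negative charge well. The forecaster concluded that the barrier should reflect this balance. The forecaster expected the forming C5-S4 bond to be well above a normal carbon-sulfur single bond at the saddle point, since an anionic attack by a large sulfur atom should be loose.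

Behind geometries and energies stands a neural network potential named OrbMol v2. The potential imitates ωB97M-V/def2-TZVPD. A small network trained on similar steps at the potential's target DFT level corrected geometries and energies alike. The scale is gas-phase electronic energy, from the complex of both partners.

How high is the climb to the saddle point? The calculation finds a 1.0 kcal/mol barrier. The blind forecast of 6.5 kcal/mol for the barrier lay 5.5 kcal/mol too high. For the step as a whole, the computed energies show an energy of reaction of -1.6 kcal/mol from start to end of the path. The barrier counts from one conformer and arrangement of the partners, and a lower one may exist.

Next come the electrons and the bonds. Wiberg bond orders and charges are those of GFN2-xTB. For the bonds themselves, the computed saddle point shows a bond order of 0.35 for C5-S4 at the transition state, a bond order of 1.47 for C5-C9 and a bond order of 1.22 for C9-C7. On the distribution of charge between the partners, the substrate has taken up electron density at the transition state, and the hydroxyethanethiolate has given up electron density at the transition state.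

What remains is the distance across the new bond. The calculation reports C5-S4 measuring 1.94 Å at the path's end. The saddle point has C5-S4 of length 2.45 Å. The guess of 2.40 Å for C5-S4 proved 0.05 Å too short. One barrier of the step, forward or back, is near the method's error. The saddle point lies below the separated partners.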